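How high is the barrier of this step, and which of its several numbers is the one to quote?

Start with the drawing, `COC(=O)[N:9]=[N+:5]=[N-:6].COC(=O)OC[C:4]#[CH:3]>>COC(=O)OC[c:4]1[n:6][n:5][n:9](C(=O)OC)[cH:3]1`, and look at what sits on the reacting atoms. N9 carries the ester group, and the azide chain runs from there through N5 to N6. C4 carries the methylene that leads to the carbonate, and C3 carries a hydrogen. Two bonds form, N9-C3 and N6-C4. The product holds a five-membered ring.

The step drawn here, read from left to right, is a 1,3-dipolar cycloaddition of an azide to an alkyne.

From these structures one would expect the ester group on N9 to pull electron density from the azide. The forecaster reasoned that this should speed the step compared with a plain alkyl azide. It expected the barrier to come down on that account. The forecaster reasoned that closing the ring should make the step run downhill. It expected the ester group on N9 to weaken the gain from that ring slightly.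

Now we need a number, and a number needs a convention. Unless something else is named, an energy here is an electronic energy at ωB97M-V/def2-TZVP on geometries from B3LYP-D3(BJ)/def2-SVP in the gas phase and a barrier is counted from the separated molecules.

Begin with the bare electronic energy, where the calculation has a barrier that comes to 19.1 kcal/mol above the separated molecules, in electronic energy at ωB97M-V/def2-TZVP//B3LYP-D3(BJ)/def2-SVP in the gas phase. As for the height of the climb, the blind forecast of 23.0 kcal/mol for the barrier in electronic energy above the separated molecules at ωB97M-V/def2-TZVP//B3LYP-D3(BJ)/def2-SVP in the gas phase turned out 3.9 kcal/mol too high.

Then go through the kinds of energy one at a time. Zero-point energy is the vibrational energy that a molecule keeps even in its lowest vibrational state. With that term included, the saddle point stands at a barrier that comes to 19.7 kcal/mol above the separated molecules, in electronic energy with zero-point energy at ωB97M-V/def2-TZVP//B3LYP-D3(BJ)/def2-SVP in the gas phase. The next kind is enthalpy, which brings a barrier that comes to 19.5 kcal/mol above the separated molecules, in enthalpy at ωB97M-V/def2-TZVP//B3LYP-D3(BJ)/def2-SVP in the gas phase. Free energy with harmonic modes comes after it, as a barrier that comes to 31.4 kcal/mol above the separated molecules, in free energy (harmonic, 1 atm) at ωB97M-V/def2-TZVP//B3LYP-D3(BJ)/def2-SVP in the gas phase. The low modes can be treated another way, and that version of the free energy is a barrier that comes to 32.9 kcal/mol above the separated molecules, in free energy (low modes after Grimme, 1 atm) at ωB97M-V/def2-TZVP//B3LYP-D3(BJ)/def2-SVP in the gas phase. One choice remains, the standard state. Changing it leaves us with a barrier that comes to 31.0 kcal/mol above the separated molecules, in free energy (low modes after Grimme, 1 M) at ωB97M-V/def2-TZVP//B3LYP-D3(BJ)/def2-SVP in the gas phase.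

So far every barrier has started from the separated molecules. The two partners can also be counted from the complex that they form. From that complex the electronic climb is a barrier that comes to 26.8 kcal/mol above the complex of the two partners, in electronic energy at ωB97M-V/def2-TZVP//B3LYP-D3(BJ)/def2-SVP in the gas phase. That complex is the minimum at the reactant end of the path. Counted from the complex of the two partners the barrier in electronic energy at B3LYP-D3(BJ)/def2-SVP in the gas phase is 9.6 kcal/mol higher than counted from the separated molecules. One caution: in a basis of this size each partner borrows the other's basis functions once the two are close, which lowers the complex and the transition state by a few kcal/mol against the separated molecules (basis-set superposition).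

Now, where does the step lead?

The path ends with a reaction energy of -59.7 kcal/mol between the minima at the two ends of the path, in electronic energy at ωB97M-V/def2-TZVP//B3LYP-D3(BJ)/def2-SVP in the gas phase. The calculation also holds a reaction energy of -59.2 kcal/mol between the minima at the two ends of the path, in electronic energy at B3LYP-D3(BJ)/def2-SVP in the gas phase. The two sides show a reaction energy of -70.6 kcal/mol between the separate, relaxed molecules of the two sides, in electronic energy at ωB97M-V/def2-TZVP//B3LYP-D3(BJ)/def2-SVP in the gas phase. The blind forecast of -60.0 kcal/mol for the reaction energy in electronic energy between the separate, relaxed molecules of the two sides at ωB97M-V/def2-TZVP//B3LYP-D3(BJ)/def2-SVP in the gas phase turned out 10.6 kcal/mol too high.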